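`CC(=O)c1ccc([C:5](=[S:4])[O:7][c:9]2ccccc2)cc1`

C9-S4 has to be made and C9-O7 has to be broken in `CC(=O)c1ccc([C:5](=[S:4])[O:7][c:9]2ccccc2)cc1>>CC(=O)c1ccc([C:5]([S:4][c:9]2ccccc2)=[O:7])cc1`. As drawn, from left to right, this step is a 1,3 shift of an aryl group from oxygen to sulfur in O-aryl thiono compounds. C9 is a ring carbon of the phenyl group, and it moves from O7 to S4, two atoms that both stay on C5. In the drawn product, O7-C5 rises to a double bond and C5-S4 drops to a single bond. The ketone group on the other ring stands unchanged in the drawing.

Before anyone quotes a height for this climb, three things have to be known. Which kind of energy is meant? From which point is it counted? How far does the figure move when either choice changes?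

Terms first: the setting, unless another is named: electronic energy, ωB97M-V/def2-TZVP//B3LYP-D3(BJ)/def2-SVP, the gas phase, with a barrier measured from the reactant at its lowest located minimum. On those terms the calculation finds a barrier of 43.7 kcal/mol in electronic energy above the reactant at its lowest located minimum at ωB97M-V/def2-TZVP//B3LYP-D3(BJ)/def2-SVP in the gas phase.

What do the vibrations do to that figure? The zero-point correction gives a barrier of 42.0 kcal/mol in electronic energy with zero-point energy above the reactant at its lowest located minimum at ωB97M-V/def2-TZVP//B3LYP-D3(BJ)/def2-SVP in the gas phase. Enthalpy comes next, with a barrier of 41.9 kcal/mol in enthalpy above the reactant at its lowest located minimum at ωB97M-V/def2-TZVP//B3LYP-D3(BJ)/def2-SVP in the gas phase. The harmonic treatment of free energy yields a barrier of 43.1 kcal/mol in free energy (harmonic, 1 atm) above the reactant at its lowest located minimum at ωB97M-V/def2-TZVP//B3LYP-D3(BJ)/def2-SVP in the gas phase. One check belongs to the level of the geometries: the barrier, counted from the reactant at its lowest located minimum, moves by 0.6 kcal/mol when free energy (harmonic, 1 atm) takes the place of electronic energy at B3LYP-D3(BJ)/def2-SVP in the gas phase: the two values count as about the same.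

Harmonic modes are themselves a choice, and a sceptic asks what replaces them. The treatment of low modes after Grimme gives each vibration an entropy between that of a harmonic oscillator and that of a free rotor, closer to the rotor the softer the vibration, while zero-point energy and enthalpy stay harmonic. This treatment brings a barrier of 42.4 kcal/mol in free energy (low modes after Grimme, 1 atm) above the reactant at its lowest located minimum at ωB97M-V/def2-TZVP//B3LYP-D3(BJ)/def2-SVP in the gas phase.

The standard state is the next choice to test. Its other setting shows a barrier of 43.1 kcal/mol in free energy (harmonic, 1 M) above the reactant at its lowest located minimum at ωB97M-V/def2-TZVP//B3LYP-D3(BJ)/def2-SVP in the gas phase. With the low modes treated after Grimme, the calculation reports a barrier of 42.4 kcal/mol in free energy (low modes after Grimme, 1 M) above the reactant at its lowest located minimum at ωB97M-V/def2-TZVP//B3LYP-D3(BJ)/def2-SVP in the gas phase.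

That leaves the zero of the count. Only one molecule reacts here, with no partners to separate, yet the question stands: does the path begin at the reactant's lowest minimum or at some other one? The second zero yields a barrier of 43.7 kcal/mol in electronic energy above the minimum at the reactant end of the path at ωB97M-V/def2-TZVP//B3LYP-D3(BJ)/def2-SVP in the gas phase.

Where does the step lead? The path ends with a -10.8 kcal/mol reaction energy in electronic energy between the minima at the two ends of the path at ωB97M-V/def2-TZVP//B3LYP-D3(BJ)/def2-SVP in the gas phase. The geometry level has a -9.0 kcal/mol reaction energy in electronic energy between the minima at the two ends of the path at B3LYP-D3(BJ)/def2-SVP in the gas phase.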